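`C/[CH:4]=[N+:5](/C)[O-:8].N#C/[CH:6]=[CH:9]\C#N`

Notes to self on this step. Two bonds to make: C4-C6 and O8-C9. As drawn, C4-N5 drops to a single bond, and C6-C9 drops to a single bond as well. Neither new bond is there in the separate molecules.

Reaction as drawn: `C/[CH:4]=[N+:5](/C)[O-:8].N#C/[CH:6]=[CH:9]\C#N>>C[C@H:4]1[N:5](C)[O:8][C@H:9](C#N)[C@@H:6]1C#N`. As drawn, from left to right, this step is a 1,3-dipolar cycloaddition of a nitrone to an alkene.

Now the partners, one at a time. In `C/[CH:4]=[N+:5](/C)[O-:8]` the carbon C4 carries a methyl group and one hydrogen and is double-bonded to N5. N5 carries the second methyl group and the formal positive charge. O8 is bonded to N5 and has the formal negative charge. In `N#C/[CH:6]=[CH:9]\C#N` the carbons C6 and C9 are joined by the double bond, and each of them carries one cyano group and one hydrogen.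

Pair them up: C4 goes to C6, O8 goes to C9. Counting round the new ring of `C[C@@H:4]1[C@@H:6](C#N)[C@@H:9](C#N)[O:8][N:5]1C` gives C4, N5, O8, C9, C6, five atoms, with N5 and O8 still bonded to each other inside it. Around that ring, C4 and N5 each have a methyl group, while C6 and C9 each have a cyano group. The transition state in the calculation is endo, the reference group being the cyano group.

Bookkeeping for everything below: unless something else is named, an energy here is an electronic energy at B3LYP-D3(BJ)/def2-SVP in the gas phase and a barrier is counted from the complex of the two partners. Also, by bond order is meant the Wiberg bond order in the IAO basis.

Now along the path, starting from the reactant end. Where do C4-C6 and O8-C9 stand near that end? The point at 2% of the stretch of the path in which the bonds change has an electronic energy at B3LYP-D3(BJ)/def2-SVP in the gas phase of 2.8 kcal/mol above the complex of the two partners, with 2.70 Å for C4-C6 (bond order 0.07), 2.43 Å for O8-C9 (0.10).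

Where does the transition state lie? 52% of the stretch of the path in which the bonds change lies before the transition state. How far have the new bonds come there? At the transition state the two forming bonds stand, on average, at 43% of their change in bond order; under 40% counts as early and over 60% as late, so it is central; the per cent of the stretch measures something else, the place on the way. How high does the energy stand there? The calculation gives a 13.0 kcal/mol barrier above the complex of the two partners, in electronic energy at B3LYP-D3(BJ)/def2-SVP in the gas phase, and beside that stands a 14.7 kcal/mol barrier above the complex of the two partners, in electronic energy at ωB97M-V/def2-TZVP//B3LYP-D3(BJ)/def2-SVP in the gas phase. The path runs in one stage.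

And beyond the transition state, where do C4-C6 and O8-C9 stand? The point at 77% of the stretch of the path in which the bonds change has an electronic energy at B3LYP-D3(BJ)/def2-SVP in the gas phase of 5.6 kcal/mol above the complex of the two partners, with 1.81 Å for C4-C6 (bond order 0.75), 1.79 Å for O8-C9 (0.66). From the point at 77% of that stretch the energy has 16.9 kcal/mol yet to fall to the minimum at the product end of the path. The calculation arrives at a reaction energy that comes to -11.3 kcal/mol between the minima at the two ends of the path, in electronic energy at B3LYP-D3(BJ)/def2-SVP in the gas phase.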